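Note to self, this step: `C[C:8]1=[N:3][CH:2](C)OC[C:5]1=[CH2:4]>>C[C:8]1=[C:5]([CH3:4])CO[C:2](C)=[N:3]1`. C2 carries a methyl group, H2 and the ring oxygen, and it is bonded to N3. N3 is doubly bonded to C8, which carries the second methyl group. C5 is bonded to C8 and carries the methylene end C4, outside the ring. The drawn ring has six atoms: C2, N3, C8, C5, a methylene carbon and the oxygen.

Reading across the arrow, H2 ends up on C4: C4-H2 forms and C2-H2 breaks. C2-N3 rises to a double bond while C8-N3 drops to a single bond. C8-C5 rises to a double bond and C4-C5 drops to a single bond, which leaves C4 as a third methyl group. At the saddle point the reacting atoms C2, N3, C8, C5, C4 and H2 form a ring of six atoms.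

The saddle point and the minima on both sides were optimised at B3LYP-D3(BJ)/def2-SVP in gas phase. M06-2X/def2-TZVP and ωB97M-V/def2-TZVP are single points on those geometries. Open questions for this one saddle point: how high is the barrier at each of the three levels, and how far does the number differ from level to level? And what does the energy between the two ends of the path come to at each?

In these notes, energies are given in electronic energy at B3LYP-D3(BJ)/def2-SVP in the gas phase, unless something else is named, and a barrier is counted from the minimum at the reactant end of the path.

Shifts first, for H2 on its way from C2 to C4: set against B3LYP-D3(BJ)/def2-SVP, M06-2X/def2-TZVP//B3LYP-D3(BJ)/def2-SVP raises the barrier, counted from the minimum at the reactant end of the path, by 5.1 kcal/mol, both in electronic energy in the gas phase. The second single point comes next: set against B3LYP-D3(BJ)/def2-SVP, ωB97M-V/def2-TZVP//B3LYP-D3(BJ)/def2-SVP raises the barrier, counted from the minimum at the reactant end of the path, by 3.7 kcal/mol, both in electronic energy in the gas phase. As for the height of the saddle point itself, with the saddle point and the minima on both sides kept as optimised at B3LYP-D3(BJ)/def2-SVP, the barrier in electronic energy above the minimum at the reactant end of the path in the gas phase comes to 56.1 kcal/mol at B3LYP-D3(BJ)/def2-SVP, 61.2 kcal/mol at M06-2X/def2-TZVP and 59.7 kcal/mol at ωB97M-V/def2-TZVP.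

Last question: the two ends of the path. For the whole step, the calculation finds a reaction energy of -11.3 kcal/mol in electronic energy between the minima at the two ends of the path at B3LYP-D3(BJ)/def2-SVP in the gas phase. Single points on those two minima carry a reaction energy of -10.2 kcal/mol in electronic energy between the minima at the two ends of the path at M06-2X/def2-TZVP//B3LYP-D3(BJ)/def2-SVP in the gas phase. The other single point comes to a reaction energy of -10.2 kcal/mol in electronic energy between the minima at the two ends of the path at ωB97M-V/def2-TZVP//B3LYP-D3(BJ)/def2-SVP in the gas phase.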